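First sight of the structures: `C=[CH:4]C.[H]/N=[C:5](/C)[N:9](C)O>>C[NH:9]O.[H]/N=[C:5](/C)[C:4](=C)C`. The forecaster pictured a hydrogen passing from one heavy atom to another within a quadrilateral of four atoms, with no intermediate on the way.

What has to be known next is which atom sits on which molecule. Partner A is `C=[CH:4]C`, which bears C4 and H4, and partner B is `[H]/N=[C:5](/C)[N:9](C)O`, which bears C5 and N9. C4 is the internal carbon of the alkene and carries a methyl group. C5 carries a methyl group, a double bond to the imine nitrogen and the single bond to N9, and N9 carries a methyl group and a hydroxyl group. Four bonds change: C5-C4 and N9-H4 form, C4-H4 and N9-C5 break.

The forecaster judged C4-H4 to be a strong bond that would be hard to break. It reasoned that the ring of four atoms would force poor orbital alignment for the moving hydrogen. The forecaster thought that conjugation would stabilise N9-C5 as well. The forecaster concluded that these obstacles would set the barrier. The forecaster argued that one carbon-hydrogen and one carbon-nitrogen bond would be traded for one carbon-carbon and one nitrogen-hydrogen bond, so the overall energy change should be small and the transition state central. At the saddle point C4-H4 should be stretched but unbroken, and N9-H4 should be partly made. The hydrogen should sit slightly closer to nitrogen than to carbon. It guessed a length for each of these two bonds.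

How high is the climb? Some ground rules come with the answer: the level is B3LYP-D3(BJ)/def2-SVP in the gas phase and the energies are given in electronic energy, unless something else is named; a barrier is counted from the complex of the two partners. One check on the height is a barrier of 83.0 kcal/mol in electronic energy above the complex of the two partners at M06-2X/def2-TZVP//B3LYP-D3(BJ)/def2-SVP in the gas phase. A second check is a barrier of 83.6 kcal/mol in electronic energy above the complex of the two partners at ωB97M-V/def2-TZVP//B3LYP-D3(BJ)/def2-SVP in the gas phase. The reference height in the calculation is a barrier of 80.0 kcal/mol in electronic energy above the complex of the two partners at B3LYP-D3(BJ)/def2-SVP in the gas phase. The blind forecast of 55.0 kcal/mol for the barrier in electronic energy above the complex of the two partners at B3LYP-D3(BJ)/def2-SVP in the gas phase was 25.0 kcal/mol too low.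

What does each partner cost at the saddle point? The electronic distortion energy of partner A at B3LYP-D3(BJ)/def2-SVP in the gas phase, 52.1 kcal/mol, is larger than that of partner B, 29.5 kcal/mol. The contact between them comes to an electronic interaction energy of -5.1 kcal/mol between the two distorted partners at the transition state at B3LYP-D3(BJ)/def2-SVP in the gas phase. The step as a whole carries a -2.0 kcal/mol reaction energy in electronic energy between the minima at the two ends of the path at B3LYP-D3(BJ)/def2-SVP in the gas phase.

Now the geometry, and the hydrogen's old bond comes up for inspection. The optimised structures have a C4-H4 distance of 1.10 Å at the reactant end of the path and a C4-H4 distance of 1.58 Å at the transition state. The forecast of 1.45 Å for C4-H4 was 0.13 Å too short.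

What of the nitrogen side? The path ends with an N9-H4 distance of 1.02 Å at the product end of the path, and the saddle point has an N9-H4 distance of 1.16 Å at the transition state. The forecast of 1.30 Å for N9-H4 was 0.14 Å too long.

The two bonds between heavy atoms still need measuring. The bond being given up shows an N9-C5 distance of 1.40 Å at the reactant end of the path and an N9-C5 distance of 1.62 Å at the transition state. The new carbon link shows a C5-C4 distance of 2.21 Å and a C5-C4 distance of 1.50 Å at the product end of the path.

Lengths alone leave open how far each bond has come, and a yardstick is needed for that. The charges are IAO charges and the bond orders are of Wiberg's kind, in the IAO basis. The bond order of N9-H4 at the transition state, 0.56, is larger than that of C5-C4, 0.33. The bond order of C4-H4 at the transition state, 0.26, is smaller than that of N9-C5, 0.73. The moving hydrogen appears as H4 with a charge of 0.14 e at the reactant end of the path and H4 with a charge of 0.27 e at the transition state. Between the molecules, partner A has taken up 0.07 e of charge at the transition state.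

What share of each change is done? C4-H4 stands at 72% of its change in bond order at the transition state, and N9-H4 stands at 61% of its change in bond order. C5-C4 stands at 33% of its change in bond order, and N9-C5 stands at 34% of its change in bond order. At the transition state, C5-C4 is less advanced than C4-H4. Over the whole set, the four forming and breaking bonds have made 50% of their change in bond order on average at the transition state, with a synchronicity of 0.78 at the transition state.

The blind forecast that the transition state would be central holds: the saddle point is central.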